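`C[C:1](=[CH2:7])[N-:6][N+:3]#[C:4]c1ccc(C#N)cc1`

You have a benzene ring on C4, with a cyano group opposite its point of attachment, and a methyl group on C1, in this drawing: `C[C:1](=[CH2:7])[N-:6][N+:3]#[C:4]c1ccc(C#N)cc1>>C[C:1]1=[N:6][N:3]=[C:4](c2ccc(C#N)cc2)[CH2:7]1`. The step drawn here, read from left to right, is a 1,5-electrocyclisation of an N-vinyl nitrile imine. What is the molecule on the left? It is an open chain. C7 is a methylene end, double-bonded to C1. C1 is singly bonded to N6, which bears a formal negative charge. N6 is singly bonded to N3, which bears a formal positive charge, and N3 is triple-bonded to C4. What is the molecule on the right? It is a five-membered ring of C1, N6, N3, C4 and C7, with two neighbouring nitrogens and no formal charge on any atom. Which bond is new? C4-C7 forms, and it closes the ring. Which bond is gone? None breaks outright, but three drawn bonds change their order. C1-C7 drops to a single bond. N6-C1 rises to a double bond. C4-N3, triple on the left, is a double bond on the right. What sits at the two ends of the new bond? C7 carries two hydrogens, and C4 has the benzene ring as its one substituent. Reaction energies are differences between the reactant and the product, each at its lowest located minimum; both levels are run on one set of geometries, from B3LYP-D3(BJ)/def2-SVP; electronic energies in the gas phase are used throughout. The reaction energy of this step is -46.0 kcal/mol at M06-2X/def2-TZVP, -52.6 kcal/mol at ωB97M-V/def2-TZVP: the reaction energy shifts by -6.6 kcal/mol. In this class, with 133 steps counted, the shift has a median of -5.8 kcal/mol, eight of ten from -6.5 kcal/mol to -5.1 kcal/mol; this step is among those counted and lies under that span. For a further step of this class, its reaction energy at M06-2X/def2-TZVP less 5.8 kcal/mol stands for the one at ωB97M-V/def2-TZVP, usually to within 0.7 kcal/mol (how far that span reaches from its median); that margin is on the change of level alone. For this step the rule yields -46.0 kcal/mol less 5.8 kcal/mol, that is -51.8 kcal/mol; the calculation at ωB97M-V/def2-TZVP has -52.6 kcal/mol; the two values lie 0.8 kcal/mol apart, outside the margin.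

How often such an estimate holds was counted on some computed cases of the class; for further cases it may hold less often.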